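Which groups sit on the reacting atoms, and which stand next to them? The labelled reaction is `CC[C:8](=[O:2])/[CH:6]=[C:9](/C)[O:1][C:3](=O)C1CC1>>CC/[C:8]([O:2][C:3](=O)C1CC1)=[CH:6]/[C:9](C)=[O:1]`.

The step drawn here, read from left to right, is a 1,5-shift of an acyl group between the two oxygens of an enol ester of a 1,3-dicarbonyl compound.

What does the migrating acyl group consist of? Its carbon, C3, bears a carbonyl oxygen that carries no label, and it bears a cyclopropyl group, a three-membered ring of carbon atoms. In the reactant, C3 has its third bond to O1. The carbonyl oxygen and the cyclopropyl group stay on C3 on both sides of the arrow.

What links the two oxygens in the reactant? O1 is bonded to C9, which also bears a methyl group and has a double bond to C6. C6 bears one hydrogen and has a single bond to C8. C8 bears an ethyl group and has a double bond to O2, a ketone oxygen. Three carbons, C9, C6 and C8, therefore stand between the ester oxygen O1 and the ketone oxygen O2.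

Which bonds change? Two bonds at C3 are involved: O2-C3 forms and O1-C3 breaks. Along the chain, O2-C8 drops to a single bond and C8-C6 rises to a double bond. C6-C9 drops to a single bond and C9-O1 rises to a double bond.

What is new in the product, `CC/[C:8](=[CH:6]/[C:9](C)=[O:1])[O:2][C:3](=O)C1CC1`? The acyl group now stands on O2, and C8 bears the ethyl group, this ester oxygen and a double bond to C6. C9 bears the methyl group and a ketone oxygen, O1. The ends of the chain carry different groups, ethyl and methyl, and the two sides of the arrow are distinct isomers.

Counted from the reactant at its lowest located minimum; in this class one molecule passes through the saddle point; all at B3LYP-D3(BJ)/def2-SVP, geometries and harmonic frequencies too, as an ideal gas at 298.15 K and 1 atm. The Gibbs free energy of activation is the electronic barrier plus the changes in zero-point energy and thermal enthalpy, plus the entropy term, which is minus the temperature times the change in entropy. In electronic energy 14.3 kcal/mol, in free energy 14.2 kcal/mol: this reaction's correction comes to -0.1 kcal/mol. Four in five of 213 counted reactions of the class show a correction from -0.2 kcal/mol to +1.6 kcal/mol, median +0.7 kcal/mol; here it lies inside that range. Adding 0.7 kcal/mol to the electronic barrier of each of these reactions gave the one in free energy to within 0.9 kcal/mol in at least four cases in five: the margin to keep. Here: 15.0 kcal/mol by the sum, 14.2 kcal/mol by the calculation: 0.8 kcal/mol apart, inside the margin.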